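`[nH]1c2ccccc2[n:4]c1[S:3][CH2:8][C:7](=[O:1])[NH:6][c:5]1ncc([N+]([O-])=O)s1`

The same atoms and the same bonds stand on both sides of this step: a thiazole ring bearing a nitro group, an amide, the methylene C8, the sulfur S3 and a benzimidazole. The molecule is `[nH]1c2ccccc2[n:4]c1[S:3][CH2:8][C:7](=[O:1])[NH:6][c:5]1ncc([N+]([O-])=O)s1`, and its moving part is C7-N6, which joins the carbonyl carbon to the nitrogen bearing H6 and the ring carbon C5. The motion is a turn about the bond from carbon to nitrogen of an N-aryl amide. The methylene C8 links C7 to S3, and S3 links to the benzimidazole carbon between its two nitrogens. In the first minimum H6 stands on the side of O1, and in the second minimum C5 does. Both energies and geometries were produced by OrbMol v2, which is a neural network potential.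

The forecaster read the start as the less favoured cis amide, with the nitrothiazole ring beside the methylene C8, and the end as the usual trans amide. The end was judged clearly lower, for the forecaster saw the strain between the ring and C8 disappear, the ring sulfur settle near O1, and H6 turn towards S3 and especially N4. The forecaster reasoned that the nitro-bearing ring made H6 unusually acidic, which promised a strong hydrogen bond on top of the ordinary preference for trans. The benzimidazole hydrogen, perhaps partly bonded to O1 or to the thiazole nitrogen in the start, was taken to limit that gain. The barrier was thought modest, as the forecaster saw the nitrogen lone pair shared with the strongly electron-poor ring, leaving less donation into the carbonyl and a weak partial double bond. At the saddle point the forecaster pictured conjugation with the carbonyl lost and N6 pyramidalising, which stretched C7-N6.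

Energies are gas-phase electronic energy, measured from the starting minimum, unless said otherwise. The calculation returns a climb of 8.9 kcal/mol in electronic energy to the saddle point and a free energy barrier of 8.7 kcal/mol at 298 K (Grimme's treatment of low modes). One starting conformer stands behind the barrier. The guess for the barrier in electronic energy, 11.0 kcal/mol, came out 2.1 kcal/mol too high. The step ends 11.9 kcal/mol below its start in electronic energy. In free energy at 298 K, the end minus the start is -11.3 kcal/mol. The guess of -7.0 kcal/mol for end minus start in electronic energy was 4.9 kcal/mol too high. The profile also holds a return barrier of 20.8 kcal/mol in electronic energy. The potential imitates ωB97M-V/def2-TZVPD. C7-N6 moves from 1.39 Å in the first minimum to 1.45 Å in the transition structure and to 1.36 Å in the second minimum. The guess for the axis at the transition state, 1.44 Å, lay 0.01 Å too short. The angle sum at N6 is 358° in the first minimum, about 345° in the transition state and 360° in the second minimum. C7-O1 is 1.21 Å in the first minimum, 1.19 Å at the saddle point and 1.21 Å in the second minimum. C7-C8 keeps the value 1.52 Å from start to end. At the transition state both groups on N6 lean away from O1, one on each face of the carbonyl plane. At the saddle point the dihedral angle O1-C7-N6-H6 comes to 106°; it is about 5° in the first minimum and about 180° in the second minimum. In the first minimum the dihedral angle O1-C7-N6-C5 is about 165°, at the transition state -119°, in the second minimum about 0°. H6 belongs to the amide, and N4 belongs to the benzimidazole ring. The distance H6···N4 reads 2.3 Å in the transition state, against 3.8 Å in the first minimum and 1.9 Å in the second minimum. The chain from C7 through C8 to S3 carries the remaining motion. A turn about C7-C8 comes with the motion. The torsion angle O1-C7-C8-S3 reads -51° in the transition state, against about -45° in the first minimum and about -105° in the second minimum. Just one of the two paths over the top was calculated.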